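Question: which bonds does this step make and unmake as two molecules become one, and what does its reaction energy come to?

The reacting atoms of `CC[C:1]#[N+:4][CH2-:8].O=[N+]([O-])c1ccc([C:9]#[CH:3])cc1>>CC[C:1]1=[N:4][CH2:8][CH:3]=[C:9]1c1ccc([N+](=O)[O-])cc1` carry their groups in plain view: an ethyl group on C1, a phenyl ring with a para nitro group on C9, one hydrogen on C3 and two hydrogens on C8. As drawn, from left to right, this step is a 1,3-dipolar cycloaddition of a nitrile ylide to an alkyne.

The ylide `CC[C:1]#[N+:4][CH2-:8]` has C1 and N4 joined by a triple bond, with a formal positive charge on N4 and a formal negative charge on C8. The alkyne `O=[N+]([O-])c1ccc([C:9]#[CH:3])cc1` has its triple bond between C9 and C3, and C3 is the terminal carbon. The product `CC[C:1]1=[N:4][CH2:8][CH:3]=[C:9]1c1ccc([N+](=O)[O-])cc1` is one neutral molecule with a five-membered ring of four carbons and one nitrogen. Two bonds are new on the product side: C1-C9 forms between the ethyl-bearing carbon of the ylide and the aryl-bearing carbon of the alkyne, and C8-C3 forms between the methylene end of the ylide and the terminal alkyne carbon. No pair of labelled atoms is parted outright. C9-C3 drops from a triple to a double bond, and the carbon-nitrogen triple bond between C1 and N4 becomes a double bond. The formal charges on N4 and C8 are gone in the product. The ethyl group on C1 and the aryl group on C9 stand on neighbouring ring carbons there.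

Each reaction energy is the difference between the separate, relaxed molecules of the two sides: what the product side has, less what the reactant side has; geometries, harmonic frequencies and energies are all computed at B3LYP-D3(BJ)/def2-SVP in the gas phase; in this class two molecules become one; 298.15 K, every species an ideal gas at 1 atm. The correction of this step is +19.1 kcal/mol: its reaction energy is -92.7 kcal/mol in electronic energy and -73.6 kcal/mol in free energy. The entropy term alone comes to +14.9 kcal/mol: the product is one molecule where two moved and turned freely, and that motion is now vibration; beside the entropy term stands +4.2 kcal/mol of zero-point energy and thermal enthalpy. Leaving the class aside and counting all 22,021 computed steps in which two molecules become one, none larger than 28 non-hydrogen atoms, +18.1 kcal/mol is the median correction, and from +16.1 kcal/mol to +19.7 kcal/mol lie four in five; so a step of no known class is estimated by its electronic reaction energy plus 18.1 kcal/mol, with 2.0 kcal/mol as the margin. That count is mostly of cycloadditions, though, and a whole class of any kind can lie outside its margin, often at about 15 kcal/mol. In this class by itself 296 steps are counted: a median correction of +19.5 kcal/mol, with four in five from +18.7 kcal/mol to +20.5 kcal/mol; this step's own correction lies inside that range. The class's rule gives a further step's reaction energy in free energy as its electronic reaction energy plus 19.5 kcal/mol, give or take 1.0 kcal/mol, that range's farthest reach from its median; it is the correction's spread that the margin measures: how accurate the reaction energy is at this level is another matter. For this step the coarser estimate is -74.6 kcal/mol, the computed value -73.6 kcal/mol: 1.0 kcal/mol away, inside the coarser rule's margin of 2.0 kcal/mol. Worked with the class's median, -92.7 kcal/mol plus 19.5 kcal/mol comes to -73.2 kcal/mol, 0.4 kcal/mol from the computed -73.6 kcal/mol, inside the class's margin of 1.0 kcal/mol; the nearer estimate is the class's.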